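`O[C:2]#[C:3][C:8](O)=[O:6].[H][H]`

Question: what does the exchange of a methyl group for a hydroxy group on C8 do to the addition of dihydrogen across the atoms C2 and O6?

The single change between the two structures is the group on C8. In `[O:6]=[C:8](O)[C:3]#[C:2]O` this carbon carries a hydroxy group, in `C[C:8](=[O:6])[C:3]#[C:2]O` a methyl group; the other reactant is `[H][H]` in both cases. C8 itself takes up no hydrogen. It is joined to O6, which does, and to C3, the neighbour of C2. The labelled reaction of the hydroxy member is `O[C:2]#[C:3][C:8](O)=[O:6].[H][H]>>O[CH:2]=[C:3]=[C:8](O)[OH:6]`. Two bonds form, C2-Ha and O6-Hb, and one bond breaks, Hb-Ha. The reacting atoms form a ring of six atoms at the transition state.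

Three things are open. How high is each barrier? How far has each of the three bonds come at the saddle point? Where does each step end?

For the energies a convention is needed: unless something else is named, an energy here is an electronic energy at ωB97M-V/def2-TZVP on geometries from B3LYP-D3(BJ)/def2-SVP in the gas phase, and a barrier is counted from the complex of the two partners. As for the barriers, going from the methyl member to the hydroxy member raises the barrier in electronic energy above the complex of the two partners at ωB97M-V/def2-TZVP//B3LYP-D3(BJ)/def2-SVP in the gas phase by 1.1 kcal/mol, from 41.9 kcal/mol to 43.0 kcal/mol.

Now the transition states. For the progress of the bonds, by bond order is meant the Wiberg bond order in the IAO basis, at B3LYP-D3(BJ)/def2-SVP. The varied group stands next to O6, and the bond to ask about at the start is O6-Hb, then its partners Hb-Ha and C2-Ha. Across these three bonds, the two members are about the same in the C2-Ha distance, the O6-Hb distance, the Hb-Ha distance, the share of its change in bond order that C2-Ha has made, the share of its change in bond order that O6-Hb has made and the share of its change in bond order that Hb-Ha has made, all at the transition state. Within each member one pair of bonds can be ordered. In the calculation, at the transition state of the hydroxy member, Hb-Ha is further along than C2-Ha. Likewise, at the transition state of the methyl member, C2-Ha is less advanced than Hb-Ha. On the place of the saddle point along the path, the transition state is central in both members.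

The products are `O[CH:2]=[C:3]=[C:8](O)[OH:6]` and `C[C:8]([OH:6])=[C:3]=[CH:2]O`, each with the new hydroxy group on C8 and the new hydrogen on C2. At the end of the step, the reaction energy in electronic energy between the minima at the two ends of the path at ωB97M-V/def2-TZVP//B3LYP-D3(BJ)/def2-SVP in the gas phase for the hydroxy member, -16.2 kcal/mol, is higher than that for the methyl member, -30.5 kcal/mol.

What do the barriers look like at the level of the geometries? There the hydroxy member has a barrier of 38.0 kcal/mol in electronic energy above the complex of the two partners at B3LYP-D3(BJ)/def2-SVP in the gas phase for the hydroxy member. The methyl member has a barrier of 36.8 kcal/mol in electronic energy above the complex of the two partners at B3LYP-D3(BJ)/def2-SVP in the gas phase for the methyl member.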